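Notes on the fork, structures first. The alkyne `[CH:3]#[C:8]C(C)(C)CC` is terminal: C3 carries one hydrogen, and C8 carries a quaternary carbon with two methyl groups and an ethyl group on it. In the partner `C[S:6][OH:4]`, S6 carries a methyl group and O4, and O4 carries H4. The two reacting carbons are joined by the triple bond, and the partner brings sulfur and hydrogen to them. There are two ways to lay that partner across the alkyne, and the place where sulfur ends up names each one.

Sulfur on the terminal carbon is drawn as `CCC(C)(C)[C:8]#[CH:3].C[S:6][OH:4]>>CCC(C)(C)/[CH:8]=[CH:3]/[S@:6](C)=[O:4]`. In this path C3-S6 forms, C8-H4 forms and O4-H4 breaks. The product `CCC(C)(C)/[CH:8]=[CH:3]/[S@:6](C)=[O:4]` has sulfur and one hydrogen on C3, and the quaternary carbon and the former H4 on C8.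

Sulfur on the internal carbon is drawn as `CCC(C)(C)[C:8]#[CH:3].C[S:6][OH:4]>>CCC(C)(C)[C:8](=[CH2:3])[S@:6](C)=[O:4]`. Here C8-S6 forms, C3-H4 forms and O4-H4 breaks. The product `[CH2:3]=[C:8]([S@:6](C)=[O:4])C(C)(C)CC` has sulfur and the quaternary carbon on C8, and a methylene end at C3. Oxygen stays on sulfur in both products.

The forecaster reasoned that sulfur would have to approach right beside the quaternary carbon if it bonded to C8. The forecaster expected the methyl on sulfur and the oxygen to collide with the branches of that carbon. With sulfur going to C3, the small hydrogen should go to C8 and sulfur should have the open end. The forecaster thought that the alkyl group would slightly enrich C3 in electron density and that C3 would be the natural place for a somewhat electrophilic sulfur. The forecaster expected that the path with sulfur on C3 would have the lower barrier and that the gap would be clear.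

What follows is electronic energy at ωB97M-V/def2-TZVP on geometries from B3LYP-D3(BJ)/def2-SVP in the gas phase wherever nothing else is named, with each barrier counted from the separated molecules. The blind forecast that the sulfur at less substituted carbon path would have the lower barrier does not hold: the barrier in electronic energy above the separated molecules at ωB97M-V/def2-TZVP//B3LYP-D3(BJ)/def2-SVP in the gas phase on the sulfur at more substituted carbon path, 13.0 kcal/mol, is lower than that on the sulfur at less substituted carbon path, 15.3 kcal/mol. As to the size of the gap, the blind forecast of 5.0 kcal/mol for the gap by which the sulfur at less substituted carbon path would lie below the other, both barriers taken in electronic energy above the separated molecules at ωB97M-V/def2-TZVP//B3LYP-D3(BJ)/def2-SVP in the gas phase, came out 7.3 kcal/mol too large.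

Now into each transition state. Bond orders are Wiberg bond orders in the IAO basis, at B3LYP-D3(BJ)/def2-SVP. With sulfur going to C3, C3-S6 stands at 46% of its change in bond order at the transition state of the sulfur at less substituted carbon path, and C8-H4 stands at 38% of its change in bond order. For the transfer of H4 to C8, O4-H4 and C8-H4 are about equally far along at the transition state of the sulfur at less substituted carbon path. With sulfur going to C8, C8-S6 stands at 44% of its change in bond order at the transition state of the sulfur at more substituted carbon path, and C3-H4 stands at 39% of its change in bond order. For the transfer of H4 to C3, O4-H4 and C3-H4 are about equally far along at the transition state of the sulfur at more substituted carbon path.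

Now the verdict on the pair. The sulfur at more substituted carbon path is favoured over the sulfur at less substituted carbon path, of the paths computed, and the barrier in electronic energy above the separated molecules at ωB97M-V/def2-TZVP//B3LYP-D3(BJ)/def2-SVP in the gas phase of the sulfur at more substituted carbon path lies 2.3 kcal/mol below that of the sulfur at less substituted carbon path.

Next, the place of each saddle point on its path. The transition state is central in both paths. The two paths are about the same in the mean share of their change in bond order that the three forming and breaking bonds have made, the share of its change in bond order that O4-H4 has made and the synchronicity, all at the transition state. What differs is the address of each new bond: C3-S6 and C8-H4 in one path, C8-S6 and C3-H4 in the other.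

The two product sides come next. The reaction energy in electronic energy between the separate, relaxed molecules of the two sides at ωB97M-V/def2-TZVP//B3LYP-D3(BJ)/def2-SVP in the gas phase on the sulfur at more substituted carbon path, -28.4 kcal/mol, is higher than that on the sulfur at less substituted carbon path, -30.8 kcal/mol.

Back to the two transition states for a further comparison. The barrier in electronic energy above the separated molecules at B3LYP-D3(BJ)/def2-SVP in the gas phase on the sulfur at more substituted carbon path, 6.5 kcal/mol, is lower than that on the sulfur at less substituted carbon path, 9.2 kcal/mol.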